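What does the drawing offer before any energy is known? In `[H]/[N:8]=[CH:3]/C=C`, C3 carries a vinyl group and is double-bonded to N8, which bears one hydrogen. In `[CH2:2]=[C:5]([CH3:9])N`, C5 carries an amino group, the methylene end C2 and the methyl carbon C9, and H9 is one of the hydrogens on C9. As drawn, the two molecules join: C2-C3 forms, C9-H9 breaks and H9-N8 forms. C5-C2 drops to a single bond, C9-C5 rises to a double bond and C3-N8 drops to a single bond. The product `C=C[CH:3]([NH2:8])[CH2:2][C:5](=[CH2:9])N` keeps the vinyl group on C3 and the amino group on C5.

At the saddle point the reacting atoms C2, C3, N8, H9, C9 and C5 form a ring of six atoms. That saddle point and the minima on both sides were optimised at B3LYP-D3(BJ)/def2-SVP, and every other level here is a single point on those geometries. How high is the barrier at the geometry's own level, and what do the other levels give on the same structures? What follows is electronic energy at B3LYP-D3(BJ)/def2-SVP in the gas phase wherever nothing else is named, with each barrier counted from the separated molecules. The calculation finds a 19.2 kcal/mol barrier in electronic energy above the separated molecules at B3LYP-D3(BJ)/def2-SVP in the gas phase.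

What comes out with the same basis set and the dispersion term left off? On those geometries the calculation yields a 27.5 kcal/mol barrier in electronic energy above the separated molecules at B3LYP/def2-SVP//B3LYP-D3(BJ)/def2-SVP in the gas phase. And with a different functional and a different basis set? On the same geometries the result is a 28.5 kcal/mol barrier in electronic energy above the separated molecules at ωB97M-V/def2-TZVP//B3LYP-D3(BJ)/def2-SVP in the gas phase.

What separates each of these numbers from the geometry's own level? Take the dispersion term: at B3LYP-D3(BJ)/def2-SVP, in electronic energy, the D3(BJ) dispersion term lowers the barrier, counted from the separated molecules, by 8.3 kcal/mol. Then the remaining level: in electronic energy in the gas phase, the change from B3LYP-D3(BJ)/def2-SVP to ωB97M-V/def2-TZVP//B3LYP-D3(BJ)/def2-SVP raises the barrier, counted from the separated molecules, by 9.3 kcal/mol.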